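`CC[N:3]=[N+:4]=[N-:6].COC(=O)OC[C:8]#[CH:1]`

Both reactions start from the same azide, `CC[N:3]=[N+:4]=[N-:6]`, and in both its two end nitrogens add across the triple bond of a terminal alkyne. The carbon of that triple bond that carries the chain is C8, and the terminal one is C1. Two bonds form, N3-C8 and N6-C1. The product each time holds a five-membered ring of three nitrogens and two carbons, as drawn here for one member: `CC[N:3]=[N+:4]=[N-:6].COC(=O)OC[C:8]#[CH:1]>>CC[n:3]1[n:4][n:6][cH:1][c:8]1COC(=O)OC`. The other member runs the same way: `CC[N:3]=[N+:4]=[N-:6].COC(=O)CC[C:8]#[CH:1]>>CC[n:3]1[n:4][n:6][cH:1][c:8]1CCC(=O)OC`.

What, then, differs? In both alkynes C8 carries a methylene carbon, and the chain ends in a carbonyl with a methoxy group on it. In the methoxycarbonyloxy member, `[CH:1]#[C:8]COC(=O)OC`, an oxygen stands between that methylene and the carbonyl. In the (methoxycarbonyl)methyl member, `[CH:1]#[C:8]CCC(=O)OC`, a second methylene stands in the same place. The changed link is no reacting atom and is bonded to none: one methylene carbon separates it from C8.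

Does a change at that distance reach the barrier at all, and in which direction? Energies are given in electronic energy at ωB97M-V/def2-TZVP//B3LYP-D3(BJ)/def2-SVP in the gas phase and a barrier is counted from the separated molecules, unless something else is named. On this footing, going from the (methoxycarbonyl)methyl member to the methoxycarbonyloxy member lowers the barrier in electronic energy above the separated molecules at ωB97M-V/def2-TZVP//B3LYP-D3(BJ)/def2-SVP in the gas phase by 2.3 kcal/mol, from 19.2 kcal/mol to 16.9 kcal/mol.

What do the two transition states look like? The bond orders are of Wiberg's kind, in the IAO basis, at B3LYP-D3(BJ)/def2-SVP. Has N3-C8, the new bond at the carbon that carries the chain, come further than N6-C1, the new bond at the terminal carbon? In the calculation, at the transition state of the methoxycarbonyloxy member, N6-C1 and N3-C8 are about equally far along. The other member gives this answer: at the transition state of the (methoxycarbonyl)methyl member, N6-C1 and N3-C8 are about equally far along.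

How much of the change in bonding has happened by then in each member? Here the two members are about the same in the mean share of their change in bond order that the two forming bonds have made, the share of its change in bond order that N3-C8 has made and the share of its change in bond order that N6-C1 has made, all at the transition state. On the position along the path, the transition state is early in both members.

How evenly do the two new bonds change? For this pair, the synchronicity at the transition state of the (methoxycarbonyl)methyl member, 0.92, is smaller than that at the transition state of the methoxycarbonyloxy member, 0.98.

Where does the step end, once the ring has closed and the product has relaxed? For the two members, the reaction energy in electronic energy between the separate, relaxed molecules of the two sides at ωB97M-V/def2-TZVP//B3LYP-D3(BJ)/def2-SVP in the gas phase for the (methoxycarbonyl)methyl member, -76.5 kcal/mol, is higher than that for the methoxycarbonyloxy member, -78.2 kcal/mol.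

And what do the barriers look like at the level that produced the geometries? There, the barrier in electronic energy above the separated molecules at B3LYP-D3(BJ)/def2-SVP in the gas phase for the (methoxycarbonyl)methyl member, 12.6 kcal/mol, is higher than that for the methoxycarbonyloxy member, 10.8 kcal/mol.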